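Let us start with what is drawn on the board. One partner is `[CH2:2]=[O:6]`, a carbonyl carbon C2 that bears only hydrogens, double-bonded to O6. The other is `CC(O)[CH:9](N)[OH:1]`. Its carbon C9 carries four different things: the hydrogen H9, an amino group, the hydroxyl oxygen O1 with its hydrogen H1, and a neighbouring carbon that bears a hydroxyl and a methyl group of its own. The products are `[CH3:2][OH:6]` and `CC(O)[C:9](N)=[O:1]`, so two hydrogens must cross from one molecule to the other. C9-H9 breaks and C2-H9 forms. O1-H1 breaks and O6-H1 forms. On paper C9-O1 rises to a double bond and C2-O6 drops to a single bond. The reacting atoms C9, H9, C2, O6, H1 and O1 close a ring of six atoms at the transition state.

What would one expect from these structures alone? A forecaster who saw no number reasoned that the amino and hydroxyl groups on C9 should make it easier for H9 to leave. The forecaster pictured H1 as already sitting close to O6 in the complex, whereas H9 would have to travel between two carbons that start apart. It reasoned that O1-H1 should therefore loosen before O6-H1 builds up, and that the negative character growing on O1 would then push H9 across. The forecaster judged the carbon-to-carbon transfer to be the demanding part and expected a transition state midway between the two ends. Because one hydrogen would run ahead of the other, the forecaster expected a path in two stages over one saddle point. For the height it guessed a moderate cost for a gas-phase transfer of this kind.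

Now we walk the path, and we need two conventions on the board. For what follows, energies are given in electronic energy at B3LYP-D3(BJ)/def2-SVP in the gas phase, unless something else is named, and a barrier is counted from the complex of the two partners. Also, the bond orders are of Wiberg's kind, in the IAO basis.

We look at the reactant end and ask where the two hydrogens stand relative to their old and new partners. 1% into the stretch of the path in which the bonds change, the electronic energy at B3LYP-D3(BJ)/def2-SVP in the gas phase stands at 8.5 kcal/mol above the complex of the two partners; C2-H9 is 1.84 Å long (bond order 0.08), O6-H1 is 1.73 Å long (0.09), C9-H9 is 1.12 Å long (0.85), O1-H1 is 0.98 Å long (0.78).

The next thing to look for is the top. The climb comes out as a barrier of 17.7 kcal/mol in electronic energy above the complex of the two partners at B3LYP-D3(BJ)/def2-SVP in the gas phase. Beside it we write a barrier of 23.6 kcal/mol in electronic energy above the complex of the two partners at ωB97M-V/def2-TZVP//B3LYP-D3(BJ)/def2-SVP in the gas phase. On the height, the blind forecast of 27.0 kcal/mol for the barrier in electronic energy above the complex of the two partners at B3LYP-D3(BJ)/def2-SVP in the gas phase came out 9.3 kcal/mol too high.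

Where on the path is that top? The transition state lies at 49% of the stretch of the path in which the bonds change. The blind forecast that the transition state would be central holds: judged by how far the bond changes have come, the transition state is central.

Beyond the saddle point we ask the same four bonds again, with an eye on which partner each hydrogen now belongs to. 75% into the stretch of the path in which the bonds change, the electronic energy at B3LYP-D3(BJ)/def2-SVP in the gas phase stands at 5.6 kcal/mol below the complex of the two partners; C2-H9 is 1.12 Å long (bond order 0.87), O6-H1 is 0.97 Å long (0.72), C9-H9 is 1.75 Å long (0.08), O1-H1 is 1.49 Å long (0.16).

That leaves the question of sequence, and we take the two breaking bonds of the donor molecule. In the calculation, along the path C9-H9 and O1-H1 change together. As to the two bonds of H1, the blind forecast that O1-H1 would change before O6-H1 along the path stays open: the calculation does not settle it. And for the overall form of the path, the forecast that the path would run in two stages does not hold: the path has a single stage.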